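`C[C:6](c1ccccc1)=[N+:8]=[N-:2].FC(F)(F)[C:1]#[CH:7]`

We change one group: the phenyl on C6 of the diazo compound gives way to an acetyl. Let us draw the phenyl member in full, `C[C:6](c1ccccc1)=[N+:8]=[N-:2].FC(F)(F)[C:1]#[CH:7]>>C[C@:6]1(c2ccccc2)[N:8]=[N:2][C:1](C(F)(F)F)=[CH:7]1`. For the acetyl member we replace the diazo compound by `CC(=O)[C:6](C)=[N+:8]=[N-:2]` and keep the alkyne `[CH:7]#[C:1]C(F)(F)F` as it is. Now we read the drawing. C6 carries a methyl group in both members, and N8 sits between C6 and the terminal nitrogen N2. On the alkyne, C1 bears the trifluoromethyl group and C7 bears a hydrogen. Two bonds form, C6-C7 and N2-C1, and a ring of five atoms closes. The group we varied stands directly on C6, an atom that gains a bond.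

That leaves us three questions for the board. How high is the barrier in each member? What does the transition state look like around C6? And where does each step end? Before we write any energy down, we fix the convention: unless something else is named, barriers are counted from the separated molecules and given in electronic energy, in the gas phase, at ωB97M-V/def2-TZVP//B3LYP-D3(BJ)/def2-SVP. In the calculation, from the phenyl member to the acetyl member the barrier in electronic energy above the separated molecules at ωB97M-V/def2-TZVP//B3LYP-D3(BJ)/def2-SVP in the gas phase goes up by 2.5 kcal/mol, from 9.5 kcal/mol to 12.0 kcal/mol.

Now we look at each transition state, and for that we need a second convention: charges are IAO charges and bond orders are Wiberg bond orders in the IAO basis, at B3LYP-D3(BJ)/def2-SVP. The reacting atoms form a ring of five atoms in both, and in the acetyl member the carbonyl group on C6 is s-trans, with its oxygen on the side of its bond to C6 away from the double bond C6-N8. Along the path, the transition state is early in both members.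

We begin at C6, where the change sits. What charge does that atom hold at the saddle point in each member? The charge on C6 at the transition state of the acetyl member, 0.00 e, is more negative than that at the transition state of the phenyl member, 0.04 e. Then we move to N2, C7 and C1, and to the new bonds C6-C7 and N2-C1. How far has each member taken those bonds, how evenly do they change, and what charge sits on those three atoms? The two members are about the same in the mean share of their change in bond order that the two forming bonds have made, the charge on N2, the charge on C7, the charge on C1 and the synchronicity, all at the transition state.

That leaves the end of the step. In the drawn product C6-N8 drops to a single bond, and C6 holds four single bonds, the varied group among them. N8 is doubly bonded to N2, and C1 is doubly bonded to C7, inside the ring. How do the two members compare there? The reaction energy in electronic energy between the separate, relaxed molecules of the two sides at ωB97M-V/def2-TZVP//B3LYP-D3(BJ)/def2-SVP in the gas phase for the acetyl member, -53.6 kcal/mol, is higher than that for the phenyl member, -57.8 kcal/mol.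

We finish with the two barriers from the geometry calculation itself: the barrier in electronic energy above the separated molecules at B3LYP-D3(BJ)/def2-SVP in the gas phase for the phenyl member, 7.0 kcal/mol, is lower than that for the acetyl member, 9.3 kcal/mol.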